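`F[C:9]1=[C:3](Cl)[CH2:4][C:8](=[O:6])[CH2:2]1>>[O+:6]#[C-:8].F[C:9](=[CH2:2])[C:3](Cl)=[CH2:4]`

`Cl[C:9]1=[C:3](Cl)[CH2:4][C:8](=[O:6])[CH2:2]1>>[O+:6]#[C-:8].Cl[C:9](=[CH2:2])[C:3](Cl)=[CH2:4]`

Each of the two reactions drawn here, read from left to right, is a cheletropic loss of carbon monoxide from a cyclic ketone to a diene.

The single change between the two structures is the group on C9: fluorine in the fluoro member, chlorine in the chloro member. Each reactant is a five-membered cyclic ketone with one ring double bond. The carbonyl carbon C8, bearing O6, is flanked by the methylene carbons C2 and C4, and the ring double bond joins C9 to C3, which carries a chlorine atom in both members. In both reactions two bonds break, C2-C8 and C4-C8, and none forms. C2-C9 and C3-C4 each rise to a double bond, C8-O6 rises to a triple bond, and C9-C3 drops to a single bond. The changed group sits on C9, an atom of neither breaking bond, next to C2, which loses C2-C8. The products are carbon monoxide, made up of C8 and O6, and an open-chain diene with the carbon chain C2, C9, C3, C4, whose methylene ends are C2 and C4.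

Gaps of 1.0 kcal/mol or less are left uncalled; no structure is optimised anew for the other kind of energy: geometries and harmonic frequencies are those of B3LYP-D3(BJ)/def2-SVP; either member's barrier starts from the reactant at its lowest located minimum; the numbers compared are barriers at B3LYP-D3(BJ)/def2-SVP in the gas phase; for the free energies every molecule counts as an ideal gas at 1 atm and 298.15 K. In electronic energy one finds a barrier of 53.9 kcal/mol for the fluoro member and of 55.7 kcal/mol for the chloro member; between the two lies a gap of 1.8 kcal/mol, the fluoro member being the lower. The fluoro member's barrier stands at 50.8 kcal/mol and the chloro member's at 52.2 kcal/mol in free energy; between the two lies a gap of 1.4 kcal/mol, the fluoro member being the lower. The change from electronic energy to free energy moves the fluoro member's barrier by -3.1 kcal/mol and the chloro member's by -3.5 kcal/mol; taken as the chloro member's barrier less the fluoro member's, the gap is +1.8 kcal/mol in electronic energy and +1.4 kcal/mol in free energy, a move of 0.4 kcal/mol. Taking the counted pairs of the class together, 320 pairs of 264 reactions, the median size of a barrier's move is 3.0 kcal/mol, that of a gap's move 0.3 kcal/mol; 0.8 kcal/mol or less holds for eight of ten gaps; among the 131 pairs with a called gap in electronic energy the order is the same in free energy for 111, the other way round for none and too close to call for 20; this pair is one of those counted. Should a further pair of this class come up, the gap in free energy is estimated as the gap in electronic energy, plus or minus 0.8 kcal/mol in eight cases of ten; a single barrier is another matter: its median move, 3.0 kcal/mol, is at least twice the gap's, 0.3 kcal/mol; these numbers are on the change of the kind of energy alone, not on how true the harmonic treatment is. This pair's gap moves by 0.4 kcal/mol, within the 0.8 kcal/mol that eight of ten keep; the pair's order holds: the fluoro member has the lower barrier in electronic energy and in free energy.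

How often such an estimate holds was counted on some computed cases of the class; for further cases it may hold less often.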